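`CC(C)[C@@H:4]([CH:7]=[CH2:2])[N+:5](C)(C)[O-:8]>>CC(C)/[CH:4]=[CH:7]\[CH2:2][O:8][N:5](C)C`

`C[N+:5](C)([C@@H:4](c1ccccc1)[CH:7]=[CH2:2])[O-:8]>>C[N:5](C)[O:8][CH2:2]/[CH:7]=[CH:4]\c1ccccc1`

The two reactions drawn here belong to one class: read from left to right, each is a [2,3]-Meisenheimer rearrangement of an allylic amine oxide.

Both reactions start from the same core: an amine oxide in which N5 carries a formal positive charge and is bonded to two methyl groups, to O8, which bears a formal negative charge, and to C4. C4 also holds one hydrogen and a vinyl unit, in which C7 is double-bonded to the methylene end C2. The same changes are drawn in both reactions: the C2-O8 bond forms and the C4-N5 bond breaks. Along the carbon chain, C2-C7 drops to a single bond and C7-C4 rises to a double bond. The one group that differs stands directly on C4, an atom that loses its bond to N5: an isopropyl group in the isopropyl member, and a phenyl ring, bound through one of its ring carbons, in the phenyl member. Each product is a neutral hydroxylamine ether. N5 keeps its two methyl groups and its bond to O8, O8 is bonded to C2, and the chain runs through C7 to C4, which bears the isopropyl or phenyl group.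

For either member a barrier is the height above the reactant at its lowest located minimum; all barriers here come from one level, B3LYP-D3(BJ)/def2-SVP, in the gas phase; one set of geometries, from B3LYP-D3(BJ)/def2-SVP, serves both kinds of energy, and the harmonic frequencies come from there too; no lower barrier is named where the two lie within 1.0 kcal/mol; a free energy here means 298.15 K and an ideal gas at 1 atm for every molecule.

The isopropyl member comes to a barrier of 15.0 kcal/mol in electronic energy, the phenyl member to one of 11.2 kcal/mol: the phenyl member has the lower barrier, by 3.8 kcal/mol.

The isopropyl member's barrier stands at 13.7 kcal/mol and the phenyl member's at 10.8 kcal/mol in free energy; between the two lies a gap of 2.9 kcal/mol, the phenyl member being the lower.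

Between electronic energy and free energy the two barriers move by -1.3 kcal/mol (the isopropyl member) and -0.4 kcal/mol (the phenyl member); the phenyl member's barrier less the isopropyl member's makes a gap of -3.8 kcal/mol before the change and of -2.9 kcal/mol after, a move of 0.9 kcal/mol.

With 196 pairs of 103 reactions of this class counted, by size, the median move is 1.2 kcal/mol for a barrier and 0.6 kcal/mol for a gap, and eight gaps of ten move by 1.0 kcal/mol or less; 110 of the pairs have a gap that is called in electronic energy: in free energy the order is kept in 94 of these, turned round in none and too close to call in 16; this pair is one of those counted.

For a further pair of this class, the estimate of the gap in free energy is the gap in electronic energy, to within 1.0 kcal/mol in eight cases of ten; the barriers themselves move at least twice as far: 1.2 kcal/mol in the median against 0.6 kcal/mol; these numbers leave aside how near the harmonic treatment comes to the truth.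

This pair's gap moves by 0.9 kcal/mol, within the allowance of 1.0 kcal/mol; and the order stands: the lower barrier is the phenyl member's in electronic energy and in free energy.

How often such an estimate holds was counted on some computed cases of the class; for further cases it may hold less often.

Outside that comparison, on the same geometries, the more reliable ωB97M-V/def2-TZVP gives electronic barriers of 25.3 kcal/mol for the isopropyl member and 22.9 kcal/mol for the phenyl member.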